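Two bonds have to be made in `[CH:2]#[N+:8][CH2-:1].C[C:5](C)=[N:4]CC#N>>C[C:5]1(C)[CH:2]=[N:8][CH2:1][N:4]1CC#N`: C2-C5 and C1-N4. In the same step C5-N4 drops to a single bond and C2-N8 drops from a triple to a double bond. C1 and C2 both belong to `[CH:2]#[N+:8][CH2-:1]`, with N8 standing between them; C1 carries the formal negative charge and N8 the formal positive charge. C5 and N4 both belong to `C[C:5](C)=[N:4]CC#N`, in which C5 carries two methyl groups and N4 carries the cyanomethyl group. The product `CC1(C)C=NCN1CC#N` holds a five-membered ring.

The second reaction starts from `[CH2-:1][N+:8]#[C:2]C` and ends in `C[C:2]1=[N:8][CH2:1][N:4](CC#N)[C:5]1(C)C`. The one change is on C2: the hydrogen there gives way to a methyl group. C2 is itself an atom that gains a bond, the new C2-C5 bond, and C1 stands at the other end of the same molecule, two bonds from C2 through N8.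

Three questions stay open. What does a methyl group on this atom do to the barrier? Does the change reach the C2-C5 bond alone, or does the C1-N4 bond at the other end answer too? And where does each reaction end?

The barrier comes first. The level is ωB97M-V/def2-TZVP//B3LYP-D3(BJ)/def2-SVP in the gas phase and the energies are given in electronic energy, unless something else is named; a barrier is counted from the separated molecules. In this pair, going from the hydrogen member to the methyl member lowers the barrier in electronic energy above the separated molecules at ωB97M-V/def2-TZVP//B3LYP-D3(BJ)/def2-SVP in the gas phase by 2.3 kcal/mol, from 6.3 kcal/mol to 4.0 kcal/mol. As for where the step ends, the reaction energy in electronic energy between the separate, relaxed molecules of the two sides at ωB97M-V/def2-TZVP//B3LYP-D3(BJ)/def2-SVP in the gas phase for the hydrogen member, -64.6 kcal/mol, is higher than that for the methyl member, -67.2 kcal/mol.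

Now the transition states. Bond orders are Wiberg bond orders in the IAO basis, at B3LYP-D3(BJ)/def2-SVP. On their place along the path, the transition state is early in both members.

The methyl group sits on C2, and the bond to ask about next is C2-C5. The hydrogen member shows lengths of 2.19 Å for C2-C5 and 2.43 Å for C1-N4 at the transition state of the hydrogen member, and the methyl member shows lengths of 2.18 Å for C2-C5 and 2.52 Å for C1-N4 at the transition state of the methyl member. Set side by side, the two members are about the same in the C2-C5 distance, the share of its change in bond order that C2-C5 has made and the share of its change in bond order that C1-N4 has made, all at the transition state.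

Then comes C1-N4, at the other end of the molecule that carries the change. C1-N4 at the transition state of the methyl member, 2.52 Å, is longer than that bond at the transition state of the hydrogen member, 2.43 Å.

Does the C1-N4 distance at the transition state go along with the barrier in this pair?

In this pair the lower barrier in electronic energy above the separated molecules at ωB97M-V/def2-TZVP//B3LYP-D3(BJ)/def2-SVP in the gas phase goes with the longer C1-N4 distance at the transition state.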